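The step under discussion is this one: `[Pd+:1](<-[OH:4][B-:2](O)([c:3]1sccc1)O)([c:6]1c(O)c(C(Nc2cnc3c(c2)cccc3)=O)ccc1)<-[P:5](C(C)(C)C)(C(C)(C)C)C(C)(C)C>>[Pd:1]([c:6]1cccc(c1O)C(Nc1cc2ccccc2nc1)=O)([c:3]1cccs1)(<-[OH:4][B:2](O)O)<-[P:5](C(C)(C)C)(C(C)(C)C)C(C)(C)C`

Starting at the quinoline end, a ring carbon bears an amide nitrogen, and the amide carbonyl joins a phenol ring. The carbon bearing the phenol hydroxyl lies between the amide-bearing carbon and C6, and C6 is bonded to the cationic Pd1. P5 belongs to tri-tert-butylphosphine. Pd1 also takes O4, a hydroxyl oxygen of the anionic boronate, and B2 holds O4, further hydroxyl groups and the thienyl carbon C3. The drawing leaves it out, but C3 bridges B2 and Pd1 from the start. The change drawn is a transmetalation from boron to palladium. C3 leaves B2 for Pd1. A neural network potential named OrbMol v2 produced both geometries and energies. In the end structure, Pd1 holds C6, C3, P5 and neutral boric acid through O4. Only this step of the coupling was computed, starting from the bound boronate.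

The forecaster, given the drawing alone, read a cationic palladium held by the phosphine, the aryl group and the hydroxyl oxygen, with C3 already leaning into the vacant site opposite P5. It judged that the anionic boron made the C3-B2 bond electron-rich and polarised toward carbon, and it took the electron-rich thienyl ring for a good migrating group. It reasoned that the ring of Pd1, O4, B2 and C3 was preorganised, leaving the stretching of C3-B2 and the rehybridising of C3 as the main cost, and it settled on a low barrier climbed from a contact minimum. It then counted the cancelling of the separated charges at palladium and boron as a strong pull toward the neutral product. Against this it set O4 turning into a weak donor once boron was neutral, and the phosphine crowding the new ligand, yet it still called the step clearly exothermic. It placed the saddle point early to central, with C3 already near its final place and C3-B2 only partly stretched.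

The calculated path links a first minimum, a transition state and a second minimum. At the saddle point Pd1-C3 reads 2.14 Å; it is 2.35 Å in the first minimum and 2.02 Å in the second minimum. The forecast of 2.22 Å for the forming bond at the saddle point ended up 0.08 Å too long. C3-B2 is 1.65 Å in the first minimum and 2.00 Å in the transition structure. On the breaking bond at the transition state the forecaster said 1.86 Å, which is 0.14 Å too short. Around Pd1, C3 faces P5 and O4 faces C6 in the transition state. In the first minimum the angle C3-Pd1-O4 is 67°, at the transition state 77°, in the second minimum 80°. The angle P5-Pd1-C3 passes from 177° at the transition state to 177° in the second minimum. Pd1-O4 goes from 2.16 Å in the first minimum to 2.19 Å in the transition structure. At the transition state Pd1-P5 is 2.38 Å; it is 2.34 Å in the first minimum and 2.45 Å in the second minimum. Pd1-C6 goes from 1.96 Å in the first minimum to 1.97 Å in the transition structure and to 1.97 Å in the second minimum. The potential was fitted to ωB97M-V in def2-TZVPD. The energies of these points complete the account. Energies are gas-phase electronic energy, counted from the first minimum. The path climbs over a 9.8 kcal/mol barrier. The path was followed from a single starting conformer. The guess for the barrier, 9.0 kcal/mol, came out 0.8 kcal/mol too low. The second minimum faces a barrier of 13.5 kcal/mol for the way back. The step ends 3.7 kcal/mol below its start. On the end minus the start the forecaster offered -17.0 kcal/mol, which is 13.3 kcal/mol too low.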